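Look at `C=NC(=C)CC=O` and at `C=[N+]=[C-]CCC=O`, and start where the forecaster started. The forecaster thought at once of a saturated carbon that hops from one carbon to its neighbour. It reasoned that the carbon left behind would keep only two partners and would lean on the nitrogen next to it. The forecaster judged the aldehyde group to be a spectator.

What do the drawn structures say for themselves? Here is the step with its labels: `O=C[CH2:1][C:8]([N:2]=[CH2:7])=[CH2:5]>>O=C[CH2:1][CH2:5][C-:8]=[N+:2]=[CH2:7]`. C1 is the methylene carbon that bears the aldehyde group. In the reactant it is bonded to C8, and C8 also carries the nitrogen N2 and the methylene end C5. In the product C1 is bonded to C5. So C5-C1 forms and C8-C1 breaks, and C1, C5 and C8 make up a ring of three atoms at the saddle point. In the product drawing C8 bears a formal negative charge and N2 a formal positive one.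

How did the forecaster get from there to numbers? The forecaster reasoned that the step runs backwards along a rearrangement that should have almost no barrier of its own. It thought that the product should lie high above the reactant, so the barrier would stand only slightly above the product. The forecaster concluded that the transition state would look like the product and would come late. It pictured C1 bridging the two carbons and displaced toward C5. The new bond was expected to be already short, and the old one was expected to be stretched further than the new one.

Now to the optimised saddle point, and you take the geometry before anything else. It carries a single imaginary frequency of 673i cm-1, and the path runs in one stage. How long is the new bond there? The calculation finds a C5-C1 distance of 1.97 Å at the transition state. The forecast of 1.95 Å for C5-C1 is 0.02 Å shorter than the calculated value and counts as a hit. And the bond that is being given up? The same structure has a C8-C1 distance of 1.86 Å. For this second length, the forecast of 2.15 Å for C8-C1 is 0.29 Å longer than the calculated value.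

Next you ask what the climb costs. A convention is needed for that: what follows is electronic energy at M06-2X/def2-TZVP on geometries from B3LYP-D3(BJ)/def2-SVP in the gas phase wherever nothing else is named, with each barrier counted from the minimum at the reactant end of the path. The two ends of the path are separated by a reaction energy in electronic energy between the minima at the two ends of the path at M06-2X/def2-TZVP//B3LYP-D3(BJ)/def2-SVP in the gas phase that comes to 26.0 kcal/mol. The saddle point itself stands at a 76.0 kcal/mol barrier in electronic energy above the minimum at the reactant end of the path at M06-2X/def2-TZVP//B3LYP-D3(BJ)/def2-SVP in the gas phase. The blind forecast of 52.0 kcal/mol for the barrier in electronic energy above the minimum at the reactant end of the path at M06-2X/def2-TZVP//B3LYP-D3(BJ)/def2-SVP in the gas phase lies 24.0 kcal/mol under the calculated value. At this level the saddle point also stands higher above the product than the forecaster expected.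

One question is left: where along the way does the saddle point sit? You need bond orders for that, and a word on what they mean: charges are IAO charges and bond orders are Wiberg bond orders in the IAO basis, at B3LYP-D3(BJ)/def2-SVP. In these terms C5-C1 has made 48% of its change in bond order at the transition state, and C8-C1 has made 53% of its change in bond order. The other bonds to C8 have moved too, with a C8-N2 bond order of 1.37 and a C5-C8 bond order of 1.40. Over the pair that is made and given up, on average the two forming and breaking bonds stand at 50% of their change in bond order. On the position of the saddle point, the blind forecast that the transition state would be late does not hold: the saddle point is central.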